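`CC(=O)/[CH:7]=[N+:1](/C)[O-:8].N#CC[N:2]=[CH2:6]`

Right, what sits where. C7 carries an acetyl group and one hydrogen, and a double bond joins it to N1. N1 also bears a methyl group and O8. I read N1 as drawn cationic and O8 as drawn anionic. In the other partner, C6 is a bare methylene end, double-bonded to N2. N2 carries the cyanomethyl group, with the cyano group at its tip. That settles the groups. The step as drawn: `CC(=O)/[CH:7]=[N+:1](/C)[O-:8].N#CC[N:2]=[CH2:6]>>CC(=O)[C@H:7]1[N:1](C)[O:8][N:2](CC#N)[CH2:6]1`

As drawn, from left to right, this step is a 1,3-dipolar cycloaddition of a nitrone to an imine. This way round is one of two ways in which these two partners could add; calculation alone does not settle which way such partners take in an experiment.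

Now the bonds. C7-C6 forms. O8-N2 forms. That makes two new bonds. C7-N1 drops to a single bond. C6-N2 drops to a single bond. I walk round the drawn product: C7, N1, O8, N2, C6, and back to C7. That is a ring of five atoms, with O8 between the two nitrogens. The acetyl group stays on C7, the methyl group on N1, the cyanomethyl group on N2. N1 and O8 are drawn neutral there. This path is the exo one, and s-trans at the carbonyl group on C7.

Now the path, and the terms I count it in. Everything is counted this way: unless something else is named, barriers are counted from the complex of the two partners and given in electronic energy, in the gas phase, at B3LYP-D3(BJ)/def2-SVP. For the bonds I use these terms: by bond order is meant the Wiberg bond order in the IAO basis, by charge the IAO charge. Along the path the bonds change in one stage.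

I keep my eye on C7-C6 and O8-N2, the pair that joins the two partners. At 24% of the stretch of the path in which the bonds change, the electronic energy at B3LYP-D3(BJ)/def2-SVP in the gas phase is 15.4 kcal/mol above the complex of the two partners, with C7-C6 at 2.33 Å (bond order 0.15), O8-N2 at 2.37 Å (0.10).

Next I look for the top of the climb. Where does the transition state lie? The transition state lies at 56% of the stretch of the path in which the bonds change. How high does it stand? The climb comes out as a barrier of 25.5 kcal/mol above the complex of the two partners, in electronic energy at B3LYP-D3(BJ)/def2-SVP in the gas phase. A second estimate is a barrier of 28.0 kcal/mol above the complex of the two partners, in electronic energy at ωB97M-V/def2-TZVP//B3LYP-D3(BJ)/def2-SVP in the gas phase. How far have the two forming bonds come there? The two forming bonds have made 49% of their change in bond order at the transition state, on average: by that measure (under 40% early, over 60% late) it is central; where it lies on the way, in per cent of the stretch, is another measure.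

Past the top, I return to C7-C6 and O8-N2. At 97% of the stretch of the path in which the bonds change, the electronic energy at B3LYP-D3(BJ)/def2-SVP in the gas phase is 16.4 kcal/mol above the complex of the two partners, with C7-C6 at 1.58 Å (bond order 0.92), O8-N2 at 1.64 Å (0.78). At 97% of that stretch the path is not yet at its end: the energy there lies 3.2 kcal/mol above the minimum at the product end of the path. The calculation gives a reaction energy of 13.2 kcal/mol between the minima at the two ends of the path, in electronic energy at B3LYP-D3(BJ)/def2-SVP in the gas phase.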